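Which bonds change in `C[C:11]1=[CH:2][C@H:8]2[CH2:10][CH2:4][C@@H:6]1[C:5](C#N)=[C:7]2C>>C[c:11]1[cH:6][c:5](C#N)[c:7](C)[cH:8][cH:2]1.[CH2:4]=[CH2:10]`, and what barrier does the step have?

Two bonds have to break, C8-C10 and C6-C4. As drawn, from left to right, this step is a retro-Diels-Alder loss of an alkene from a bicyclooctadiene to an arene. The reactant, `C[C:11]1=[CH:2][C@H:8]2[CH2:10][CH2:4][C@@H:6]1[C:5](C#N)=[C:7]2C`, has two bridgehead carbons, C8 and C6, each with one hydrogen, joined by three bridges: C2 and C11, C7 and C5, C10 and C4. Two of these bridges carry a double bond, C2-C11 and C5-C7; the third, C10-C4, is a single bond with two hydrogens on each carbon. Methyl groups stand on C11 and C7, a cyano group stands on C5, and C2 has one hydrogen. With C8-C10 and C6-C4 broken, C4 and C10 leave as ethene, `[CH2:4]=[CH2:10]`, in which C4-C10 rises to a double bond. The other six carbons, C8, C2, C11, C6, C5 and C7, make up the six-membered ring of the arene, `C[c:11]1[cH:2][cH:8][c:7](C)[c:5](C#N)[cH:6]1`. There C8-C2, C8-C7, C11-C6 and C6-C5, drawn single in the reactant, gain double-bond character, and all six ring bonds are drawn alike, C2-C11 and C5-C7 among them.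

As its zero a barrier has the reactant at its lowest located minimum; the structures are the gas-phase ones throughout, and a solvent model is laid on them in single-point calculations; all barriers rest on electronic energies from B3LYP-D3(BJ)/def2-SVP. This step's barrier is 31.8 kcal/mol in the gas phase and 31.6 kcal/mol in a conductor-like polarizable continuum model of toluene: a change of -0.2 kcal/mol. Across the 158 steps counted in this class, the median shift of the barrier is -0.4 kcal/mol; eight of ten lie between -0.6 kcal/mol and -0.1 kcal/mol; this step belongs to those counted and lies within that span. Turning to a further step of this class, take 0.4 kcal/mol off the value in the gas phase, and the result estimates that step's barrier in the conductor-like model of toluene; that estimate has a margin of 0.3 kcal/mol, the span's greatest distance from the median; the margin speaks of the shift alone and leaves open whether the continuum model is right; at 0.3 kcal/mol the margin is over half of the median's 0.4 kcal/mol: the rule says which way the barrier shifts rather than how far. On the present step 31.8 kcal/mol less 0.4 kcal/mol comes out at 31.4 kcal/mol, and the calculation in the conductor-like model of toluene has 31.6 kcal/mol; the gap, 0.2 kcal/mol, lies inside the margin; the barrier in the gas phase, left as it is, lies just as far from the value computed in the conductor-like model of toluene, 0.2 kcal/mol.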